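In the reaction as drawn, `[Cl:1][C:8][Cl:6].CCC(=O)[C:4]#[C:2]CC>>CCC(=O)[C:4]1=[C:2](CC)[C@@:8]1([Cl:1])[Cl:6]`, the alkyne carbon C2 carries an ethyl group and the alkyne carbon C4 carries a carbonyl group, whose carbon bears a second ethyl group. The step drawn here, read from left to right, is an addition of a singlet carbene to an alkyne (a cyclopropene forms). The left side holds two molecules. The carbene `[Cl:1][C:8][Cl:6]` is dichlorocarbene: its carbon C8 is bonded to the two chlorine atoms Cl1 and Cl6 and to nothing else. The alkyne `CC[C:2]#[C:4]C(=O)CC` is an open-chain ketone with seven carbon atoms, and its triple bond lies between C2 and C4, directly next to the carbonyl carbon. The right side holds one molecule, the cyclopropene `CCC(=O)[C:4]1=[C:2](CC)[C:8]1([Cl:1])[Cl:6]`, a ketone with a three-membered ring of carbon atoms. Every atom of the two reactants stands in this product, and no by-product is drawn. Two bonds are new on the product side, C8-C2 and C8-C4, and both end at the carbene carbon. No bond drawn on the left is gone on the right. The bond between C2 and C4 is triple in the alkyne and double in the ring. In the product, C8 has four single bonds, two within the ring and two to chlorine. The energies are electronic, in the gas phase; each reaction energy is taken between the separate, relaxed molecules of the two sides; one set of geometries, optimised at B3LYP-D3(BJ)/def2-SVP, serves both levels. From B3LYP/def2-SVP to B3LYP-D3(BJ)/def2-SVP this step's reaction energy goes from -67.1 kcal/mol to -74.0 kcal/mol: the reaction energy shifts by -6.9 kcal/mol. Within the class, over 239 counted steps, the same change of level shifts the reaction energy by -4.7 kcal/mol in the median, by -7.8 kcal/mol to -3.3 kcal/mol in eight of ten; this step is among those counted and lies inside that span. For a further step in this class, the class's rule gives its reaction energy at B3LYP-D3(BJ)/def2-SVP as the one at B3LYP/def2-SVP less 4.7 kcal/mol, with a margin of 3.1 kcal/mol, as far as that span reaches from the median; the margin tells how well the one level can stand in for the other in this class, not how accurate either is. This step by the rule: -67.1 kcal/mol less 4.7 kcal/mol comes to -71.8 kcal/mol; the value computed at B3LYP-D3(BJ)/def2-SVP is -74.0 kcal/mol; 2.2 kcal/mol apart, inside the margin.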